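The structures of `CC(=O)[C:9]#[N+:5][N-:8]C.COC[C:7]#[CH:2]>>COC[c:7]1[c:9](C(C)=O)[n:5][n:8](C)[cH:2]1` place an acetyl group on C9 and a methyl group on N8, with N5 between these two atoms. The drawing puts a formal positive charge on N5 and a formal negative charge on N8. In the alkyne, a methoxymethyl group sits on C7 and a hydrogen on C2. The step drawn here, read from left to right, is a 1,3-dipolar cycloaddition of a nitrile imine to an alkyne. Two bonds form, C9-C7 and N8-C2. The product contains a five-membered ring. In that ring the acetyl and methoxymethyl groups sit on neighbouring carbons, C9 and C7, and the methylated N8 is bonded to C2.

The forecaster reasoned that the acetyl group would withdraw electron density from the dipole and lower its empty orbital. The forecaster judged the alkyne unactivated and the methoxymethyl group weakly donating. It thought the acetyl activation should lower the barrier somewhat, and it expected no dramatic effect. For the reaction energy, the forecaster reasoned that two weak pi bonds would be traded for two new sigma bonds. It expected a further drive from the new aromatic ring and from the loss of the high-energy nitrile imine.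

How high does the saddle point stand? One saddle point can carry several correct barriers, and the numbers below differ in the kind of energy that is counted. Here the level is ωB97M-V/def2-TZVP//B3LYP-D3(BJ)/def2-SVP in the gas phase, energies are told in electronic energy and a barrier is measured from the complex of the two partners, save where something else is named. The calculation gives an 11.4 kcal/mol barrier in electronic energy above the complex of the two partners at ωB97M-V/def2-TZVP//B3LYP-D3(BJ)/def2-SVP in the gas phase. The blind forecast of 13.0 kcal/mol for the barrier in electronic energy above the complex of the two partners at ωB97M-V/def2-TZVP//B3LYP-D3(BJ)/def2-SVP in the gas phase lies 1.6 kcal/mol over the calculated value and counts as a hit.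

The first correction to this bare number yields an 11.4 kcal/mol barrier in electronic energy with zero-point energy above the complex of the two partners at ωB97M-V/def2-TZVP//B3LYP-D3(BJ)/def2-SVP in the gas phase. The enthalpy of activation is the difference in enthalpy between the saddle point and its starting minimum, and it takes in zero-point and thermal energy. For this step the saddle point has a 10.4 kcal/mol barrier in enthalpy above the complex of the two partners at ωB97M-V/def2-TZVP//B3LYP-D3(BJ)/def2-SVP in the gas phase. The next kind of energy brings a 14.9 kcal/mol barrier in free energy (harmonic, 1 atm) above the complex of the two partners at ωB97M-V/def2-TZVP//B3LYP-D3(BJ)/def2-SVP in the gas phase. The treatment of the low modes is a further choice, and it leaves a 13.2 kcal/mol barrier in free energy (low modes after Grimme, 1 atm) above the complex of the two partners at ωB97M-V/def2-TZVP//B3LYP-D3(BJ)/def2-SVP in the gas phase. A change of standard state brings a 14.9 kcal/mol barrier in free energy (harmonic, 1 M) above the complex of the two partners at ωB97M-V/def2-TZVP//B3LYP-D3(BJ)/def2-SVP in the gas phase and a 13.2 kcal/mol barrier in free energy (low modes after Grimme, 1 M) above the complex of the two partners at ωB97M-V/def2-TZVP//B3LYP-D3(BJ)/def2-SVP in the gas phase.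

The path ends with a reaction energy that comes to -112.3 kcal/mol in electronic energy between the minima at the two ends of the path at ωB97M-V/def2-TZVP//B3LYP-D3(BJ)/def2-SVP in the gas phase. The blind forecast of -72.0 kcal/mol for the reaction energy in electronic energy between the minima at the two ends of the path at ωB97M-V/def2-TZVP//B3LYP-D3(BJ)/def2-SVP in the gas phase lies 40.3 kcal/mol over the calculated value. The geometry calculation yields a reaction energy that comes to -108.9 kcal/mol in electronic energy between the minima at the two ends of the path at B3LYP-D3(BJ)/def2-SVP in the gas phase.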